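`C[O:3][C:8](C)(C)[C@H:7](O)[C:6]#N`

Let us put a finger on C7-C6, the bond from the carbinol carbon to the cyano carbon, which the opening step breaks. Here is the molecule on the board, `COC(C)(C)[C@H](O)C#N`, and here it is with labels on the atoms we want to watch, `C[O:3][C:8](C)(C)[C@H:7](O)[C:6]#N`. We read it from left to right. A methoxy group hangs by its oxygen, O3, on C8, and C8 also carries two methyl groups. Next to C8 stands C7, which bears a hydrogen, a hydroxyl group and the cyano group, whose carbon is C6. We have two neighbouring carbons, then, each with one substituent of interest: O3 on C8, C6 on C7.

What does the first step do with these two substituents? The calculation says that in step 1 C8-C6 and C7-O3 form and C7-C6 and C8-O3 break. Read as a drawing, that is a swap. Between the two drawings the methoxy oxygen and the cyano carbon trade places on the two neighbouring carbons, and the carbon-carbon bond between those two carbons is drawn single on both sides. The four reacting atoms, C6, C7, O3 and C8, form a ring of four atoms at the transition state.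

For each step we have three still pictures, and we set them side by side. What does the ring look like at the saddle point? The optimised structure has C8-C6 at 2.49 Å and C7-O3 at 1.78 Å and C7-C6 at 2.45 Å and C8-O3 at 1.86 Å at the saddle point of step 1. We now ask what each of the four contacts is worth as a bond. For that, charges are IAO charges and bond orders are Wiberg bond orders in the IAO basis, at B3LYP-D3(BJ)/def2-SVP on the data set's geometries. On the oxygen's two contacts we find a C7-O3 bond order of 0.47 at the saddle point of step 1 and a C8-O3 bond order of 0.44. On the cyano carbon's two contacts we find a C8-C6 bond order of 0.15 and a C7-C6 bond order of 0.14. What holds the cyano group in that picture? We leave the question on the board.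

Now the product side of the first step: `CO[C@H](O)C(C)(C)C#N`, with labels `C[O:3][C@H:7](O)[C:8](C)(C)[C:6]#N`. We read it off as we did the reactant. C7 now carries the hydrogen, the hydroxyl group and the methoxy oxygen O3, which puts two oxygens on one carbon. C8 keeps its two methyl groups and now carries the cyano carbon C6. No ring has opened or closed in the drawn molecules; both are open chains, isomers of each other.

Before we draw the second step we have to say what our labels are worth. One atom, one label, from the first structure to the last: that is our bookkeeping. Among like atoms of a molecule the calculations do not say which one carries a label on.

In this molecule O3 sits on C7 and C6 sits on C8, on neighbouring carbons, and O3 and C6 have no bond to each other. What does the second step change? As computed, in step 2 O3-C6 forms and C8-C6 and C7-O3 break. In the reactant each of the two substituents sits on its own carbon; in the products they are bonded to each other. Between the two drawings C8-C7 rises to a double bond. Again the reacting atoms form a ring of four atoms at the transition state, this time O3, C6, C8 and C7.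

How does this second ring look at its saddle point? There we have O3-C6 at 1.55 Å and C8-C6 at 1.59 Å and C7-O3 at 1.99 Å at the saddle point of step 2. The bonds that form or break show an O3-C6 bond order of 0.67, a C8-C6 bond order of 0.80 and a C7-O3 bond order of 0.36. For the fourth edge of the ring we get a C8-C7 bond order of 1.07.

The product side holds two molecules. One is `CC(C)=CO`, with labels `C[C:8](C)=[CH:7]O`: C8 with its two methyl groups, doubly bonded to C7, which keeps its hydrogen and its hydroxyl group, an enol. The other is `COC#N`, with labels `C[O:3][C:6]#N`: a methyl group on O3, O3 on C6, and C6 triply bonded to nitrogen. From the first structure to the last, by the labels: O3-C6 is there at the end and was not at the start; C7-C6 and C8-O3 were there at the start and are not at the end; C8-C6 and C7-O3 form and break again on the way.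

How high do the two saddle points stand? What is given here are electronic energies, without zero-point or thermal corrections, at B3LYP-D3/TZVP in the gas phase, and a barrier counts from the side before its step, each molecule optimised on its own. A trained classifier tied each saddle point to its reaction in the RGD1 data set, which reports no path followed from any of them at a DFT level; the energies, at B3LYP-D3/TZVP, are the set's own; bond orders and charges are ours, at B3LYP-D3(BJ)/def2-SVP on its geometries. Each step is an entry of its own in the data set; we have joined them: one entry's product is the next entry's reactant, and its energies in the two entries agree within 0.05 kcal/mol. Whether a molecule would take this road, the numbers do not say. Step by step, in kcal/mol from the starting molecule, a minus sign for below: barrier 77.2, saddle point 77.2, product -10.8; barrier 69.7, saddle point 58.9, products 24.2. On the last side: this chain ends 24.2 kcal/mol above the starting molecule. On the top of the profile: the saddle point of step 1, 77.2 kcal/mol above the starting molecule, is the highest point of this chain. On the two steps side by side: step 1 has the largest barrier, 77.2 kcal/mol, which is also the largest rise to any later saddle point: judged by electronic energy, it is the slowest step of this chain. And one line written out: step 2's barrier, 69.7 kcal/mol, is counted from the product of step 1, which lies 10.8 kcal/mol below the starting molecule: so the saddle point of step 2 lies 58.9 kcal/mol above the starting molecule.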